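`[RhH2+:5]<-1<-2(<-[CH2:4]=[CH:3]2CC2C(c3ccccc3C(=O)C=2O)=O)(<-[OH]C)<-[P:1](C)(CC[P:6]1(C)C)C>>[RhH+:5]<-1([C@@H:3]([CH3:4])CC2C(=O)c3ccccc3C(C=2O)=O)(<-[OH]C)<-[P:6](C)(CC[P:1]1(C)C)C` Start at the benzene ring on the far left of the ligand. It is fused to a six-membered ring with two ketones, and between those ketones sit a carbon carrying a hydroxyl and a carbon carrying the tether. One methylene leads from that ring carbon to C3, and C3 is double-bonded to the terminal carbon C4. Both alkene carbons sit side-on on Rh5, which is where the walk ends. H5 sits on that metal beside a further hydride. At the start Rh5 holds bis(dimethylphosphino)ethane and methanol. P1 and P6 each hold two methyl groups, and their bridge closes a five-membered ring through Rh5. The whole holds a single positive charge, and the counterion was left out. At the start the alkene is already lined up with the bond from Rh5 to H5.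

The step is a hydride shift from a cationic rhodium dihydride to the end carbon of a bound alkene.

Now for the prediction.

The forecaster worked blind: it saw the drawing, the type of step and a note on the start, and no number. It reasoned that H5 would move to C4 while Rh5 kept C3, leaving a secondary alkyl, and that such a mobile hydride needed little reorganisation. It took the cationic metal as electron-poor, with the alkene weakly held and already somewhat activated toward hydride attack, and it thought the other hydride and the phosphorus donors would weaken the Rh5-H5 bond further. Methanol looked like a labile spectator, the methyl groups on phosphorus gave little crowding, and the fused group on the tether seemed to cost only a little, which led it to a low barrier. It then weighed the bonds traded, a metal-hydride bond and a pi bond for a carbon-hydrogen bond and a metal-carbon bond, against the open site left behind, and judged that an agostic contact or a tether oxygen would recover part of that loss, giving a mildly downhill step. At the transition state it pictured an early to midway transfer, with Rh5-H5 stretching only modestly.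

The energies and geometries rest on a neural network potential, OrbMol v2.

Geometry first. C4-H5 forms, and Rh5-H5 and Rh5-C4 pass into an agostic contact. Rh5-H5 is 1.59 Å in the first minimum, 1.64 Å at the transition state and 1.87 Å in the second minimum. The guess for Rh5-H5 at the saddle, 1.70 Å, proved 0.06 Å too long. Rh5-C4 moves from 2.27 Å through 2.25 Å at the saddle to 2.33 Å. In the second minimum C4-H5 stands at 1.19 Å. No length is given for C4-H5 at the saddle point, where the method is less certain. C3-C4 measures 1.42 Å in the transition state, against 1.37 Å in the first minimum and 1.50 Å in the second minimum. At the transition state Rh5-C3 is 2.14 Å, in the second minimum 2.06 Å. In the first minimum Rh5-P6 is 2.36 Å, at the transition state 2.31 Å, in the second minimum 2.23 Å. Rh5-P1 runs from 2.25 Å in the first minimum to 2.31 Å at the saddle and to 2.36 Å in the second minimum. In the drawn end, C3 holds Rh5 by a single bond, C4 has become a methyl carrying the former H5, and the tether and fused rings stay as they were. At the end H5 and C4 are held by Rh5 in an agostic contact, which the drawing leaves out.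

OrbMol v2 imitates ωB97M-V/def2-TZVPD, and a small network trained at that level on similar steps corrected the electronic energies.

Energies next.

Gas-phase electronic energy is meant, counted from the starting form.

The step climbs over a 6.1 kcal/mol barrier.

One starting conformer stands behind the barrier.

The end lies 1.3 kcal/mol above the start, leaving a barrier that comes to 4.8 kcal/mol for the way back. On the barrier the forecaster offered 8.0 kcal/mol, which is 1.9 kcal/mol too high. On the end minus the start the forecaster offered -4.0 kcal/mol, which is 5.3 kcal/mol too low.

Last margin notes. Zero-point energy is missing from the electronic energies, while a hydrogen moves in this step. Forms with the ligands rearranged were not computed.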